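Start from the drawing: `COC[C@H:1](C)[CH2:8][N+:4](C)(C)[CH2-:3]>>C[N:4](C)[CH3:3].COC[C:1](C)=[CH2:8]`. On the left, N4 is the positive nitrogen, and it carries two methyl groups, the C3 methylene with the negative charge, and the C8 methylene. C8 is bonded to C1, and C1 holds H1, a methyl group and a methoxymethyl group. So the negative carbon and the hydrogen it has to reach sit in the same molecule, with N4, C8 and C1 between them.

The step drawn here, read from left to right, is an alpha',beta elimination of a free ammonium ylide over five centres, the ylide carbon taking the beta hydrogen, giving an alkene and a tertiary amine.

Reading across the arrow, H1-C3 forms, while H1-C1 and C8-N4 break. C1-C8 rises to a double bond, which gives the alkene with its methyl and methoxymethyl groups still on C1. N4 leaves as a neutral nitrogen with three methyl groups, C3 now being one of them.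

In what comes, by bond order is meant the Wiberg bond order in the IAO basis, by charge the IAO charge, at B3LYP-D3(BJ)/def2-SVP.

That leaves plain questions for a chemist holding this drawing. Does the hydrogen cross to C3 while N4 is still firmly on C8, or does C8-N4 give way ahead of the transfer? Do H1-C1 and H1-C3 move as a pair? Is there a resting point on the way, and how high is the climb?

The two bonds that break open the path with an H1-C1 distance of 1.10 Å at the reactant end of the path and a C8-N4 distance of 1.53 Å. The optimised structure then has H1-C3 at 2.18 Å and H1-C1 at 1.12 Å and C8-N4 at 1.87 Å at the transition state. Turning to bond orders, the bond order of C8-N4 at the transition state, 0.58, is smaller than that of H1-C1, 0.84. Counted as progress, C8-N4 has made 37% of its change in bond order at the transition state. For the hydrogen, H1-C3 has made 8% of its change in bond order and H1-C1 has made 8% of its change in bond order. As for the sequence, along the path C8-N4 changes before H1-C3, and along the path H1-C1 and H1-C3 change together. The path runs in two stages through a single transition state, with no minimum between them.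

And the negative carbon: has it started to give up its charge? The optimised structures have C3 with a charge of -0.68 e at the reactant end of the path and C3 with a charge of -0.54 e at the transition state. Across N4, C8 shows C8 with a charge of -0.15 e at the reactant end of the path and C8 with a charge of -0.26 e at the transition state.

Where does this put the transition state between reactant and product? On average the three forming and breaking bonds stand at 17% of their change in bond order, and the transition state is early.

Now the climb. Unless the sentence names something else, read every energy as free energy (harmonic, 1 atm) at M06-2X/def2-TZVP on geometries from B3LYP-D3(BJ)/def2-SVP in the gas phase and every barrier as measured from the reactant at its lowest located minimum. The calculation gives a 12.2 kcal/mol barrier at M06-2X/def2-TZVP//B3LYP-D3(BJ)/def2-SVP in the gas phase, in free energy (harmonic, 1 atm), above the reactant at its lowest located minimum. The step as a whole comes to a -53.6 kcal/mol reaction energy at M06-2X/def2-TZVP//B3LYP-D3(BJ)/def2-SVP in the gas phase, in free energy (harmonic, 1 atm), between the separate, relaxed molecules of the two sides.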